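`CCC[Si-:7](CCC)[S@H+:9]CC`

Notes for later. Si7 carries two propyl groups and a formal negative charge. Right next to it, S9 carries an ethyl group, a hydrogen and a formal positive charge, and Si7 and S9 are joined to each other. Written out with labels, the step is `CCC[Si-:7](CCC)[S@H+:9]CC>>CCC[SiH:7](CCC)[S:9]CC`. On the right of the arrow no formal charges remain: Si7 holds both propyl groups, S9 and a hydrogen, while S9 holds Si7 and the ethyl group. So one bond forms, Si7-H9, and one breaks, S9-H9, and Si7 and S9 stay joined on both sides.

As drawn, from left to right, this step is a shift of a hydrogen from sulfur to silicon in the Lewis adduct of a silylene with a single thiol molecule, the second half of the insertion into the S-H bond, computed in the gas phase.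

The saddle point and the minima on both sides were optimised at B3LYP-D3(BJ)/def2-SVP in the gas phase, and every other level here is a single point on those geometries. Open questions for this page: how high is the barrier for moving the hydrogen across to silicon, how far does that number differ from level to level, and what reaction energy does each level give?

Unless the sentence names something else, read every energy as electronic energy at B3LYP-D3(BJ)/def2-SVP in the gas phase and every barrier as measured from the reactant at its lowest located minimum. Shifts come ahead of the barriers in these notes.

Begin with the level that differs from the geometry's own in both the dispersion term and the basis set. Set against B3LYP-D3(BJ)/def2-SVP, B3LYP/6-31G(d)//B3LYP-D3(BJ)/def2-SVP moves the barrier, counted from the reactant at its lowest located minimum, by 0.2 kcal/mol: the two values count as about the same; both barriers are in electronic energy in the gas phase. Next, keep the basis set of the geometry's own level and leave off the dispersion term. Set against B3LYP-D3(BJ)/def2-SVP, B3LYP/def2-SVP//B3LYP-D3(BJ)/def2-SVP moves the barrier, counted from the reactant at its lowest located minimum, by 0.9 kcal/mol: the two values count as about the same; both barriers are in electronic energy in the gas phase. Now put the dispersion term back, on the other basis set. Set against B3LYP-D3(BJ)/def2-SVP, B3LYP-D3(BJ)/6-31G(d)//B3LYP-D3(BJ)/def2-SVP raises the barrier, counted from the reactant at its lowest located minimum, by 1.1 kcal/mol; both barriers are in electronic energy in the gas phase. Then come two levels with different names altogether, each on a basis set of its own. Set against B3LYP-D3(BJ)/def2-SVP, M06-2X/6-311+G(d,p)//B3LYP-D3(BJ)/def2-SVP raises the barrier, counted from the reactant at its lowest located minimum, by 2.0 kcal/mol; both barriers are in electronic energy in the gas phase. The remaining level is the final entry in this list of shifts. Set against B3LYP-D3(BJ)/def2-SVP, ωB97X-D/def2-TZVP//B3LYP-D3(BJ)/def2-SVP raises the barrier, counted from the reactant at its lowest located minimum, by 1.1 kcal/mol; both barriers are in electronic energy in the gas phase.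

That leaves the barriers themselves, taken in the same order, with the geometry's own level at the head. Level after level on the same structures (the saddle point and the minima on both sides, from B3LYP-D3(BJ)/def2-SVP), the barrier in electronic energy above the reactant at its lowest located minimum in the gas phase reads 11.8 kcal/mol at B3LYP-D3(BJ)/def2-SVP, 12.0 kcal/mol at B3LYP/6-31G(d), 10.9 kcal/mol at B3LYP/def2-SVP, 12.9 kcal/mol at B3LYP-D3(BJ)/6-31G(d), 13.8 kcal/mol at M06-2X/6-311+G(d,p) and 12.9 kcal/mol at ωB97X-D/def2-TZVP.

Now the two ends of the path: what separates `CCC[Si-](CCC)[SH+]CC` from `CCC[SiH](CCC)SCC`? The entry to start from is a reaction energy of -53.1 kcal/mol at B3LYP-D3(BJ)/def2-SVP in the gas phase, in electronic energy, between the reactant and the product, each at its lowest located minimum. Keeping to the order used for the barriers, next is a reaction energy of -56.4 kcal/mol at B3LYP/6-31G(d)//B3LYP-D3(BJ)/def2-SVP in the gas phase, in electronic energy, between the reactant and the product, each at its lowest located minimum. Then comes a reaction energy of -54.5 kcal/mol at B3LYP/def2-SVP//B3LYP-D3(BJ)/def2-SVP in the gas phase, in electronic energy, between the reactant and the product, each at its lowest located minimum. The entry after that is a reaction energy of -55.0 kcal/mol at B3LYP-D3(BJ)/6-31G(d)//B3LYP-D3(BJ)/def2-SVP in the gas phase, in electronic energy, between the reactant and the product, each at its lowest located minimum. The remaining two entries are a reaction energy of -53.5 kcal/mol at M06-2X/6-311+G(d,p)//B3LYP-D3(BJ)/def2-SVP in the gas phase, in electronic energy, between the reactant and the product, each at its lowest located minimum and a reaction energy of -57.8 kcal/mol at ωB97X-D/def2-TZVP//B3LYP-D3(BJ)/def2-SVP in the gas phase, in electronic energy, between the reactant and the product, each at its lowest located minimum.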